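In `[N-:9]=[N+:1]=[O:5].CC(C)O[CH:7]=[CH2:3]>>CC(C)O[C@@H:7]1[N:9]=[N:1][O:5][CH2:3]1` the bonds to be made are O5-C3 and N9-C7. As drawn, from left to right, this step is a 1,3-dipolar cycloaddition of nitrous oxide to an alkene. Nothing has to be broken outright: C3-C7 drops to a single bond and O5-N1 drops to a single bond, while N9-N1 is drawn double on both sides. Nitrous oxide is a chain of three atoms, with the formal negative charge on the terminal N9, the formal positive charge on the middle atom N1, and O5 at the other end. The alkene is isopropyl vinyl ether: C7 carries the ether oxygen with its isopropyl group and one hydrogen, and C3 is a methylene end. In the product both formal charges are gone, and C7, N9, N1, O5 and C3 make up a five-membered ring, in which C7 is a stereocentre as drawn. Barriers are heights above the separated molecules; all barriers rest on electronic energies from B3LYP-D3(BJ)/def2-SVP; every structure stays as optimised in the gas phase; a solvent model changes the energy alone. From a conductor-like polarizable continuum model of acetonitrile to the SMD (solvation model based on density) continuum model of acetonitrile this step's barrier goes from 26.4 kcal/mol to 24.6 kcal/mol: the change of model shifts the barrier by -1.8 kcal/mol. Across the 284 steps counted in this class, the same change of model shifts the barrier by -1.5 kcal/mol in the median, and by -1.9 kcal/mol to -1.2 kcal/mol in eight of ten; this step is one of the counted; it lies within that span. If a further step of this class is in question, take 1.5 kcal/mol off its barrier in the conductor-like model of acetonitrile to estimate the one in the SMD model of acetonitrile; that estimate has a margin of 0.4 kcal/mol, the farthest that the span runs from its median; the margin is on the shift alone, not on how true either model is. Taking this step as the case, 26.4 kcal/mol less 1.5 kcal/mol is 24.9 kcal/mol; the barrier computed in the SMD model of acetonitrile is 24.6 kcal/mol; the two lie 0.3 kcal/mol apart, inside the margin; with nothing taken off the gap would be 1.8 kcal/mol.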